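Bonds to make and break, labels as in `c1ccc(/[CH:7]=[CH:8]/[O:5][CH2:2][C:6]#[CH:4])nc1>>c1ccc([C@@H:7]([CH:4]=[C:6]=[CH2:2])[CH:8]=[O:5])nc1`: C7-C4 is the new one, O5-C2 is the one lost. The step drawn here, read from left to right, is a propargyl Claisen-type [3,3]-sigmatropic rearrangement to an allene. The reactant is an enol ether with a propargyl arm on its oxygen. Reading along the chain: a pyridine ring, joined through the ring carbon next to nitrogen, sits on C7, and C7 also carries one hydrogen. C7 is double-bonded to C8, and the pyridine ring and O5 stand trans across that double bond. C8 carries one hydrogen and O5. O5 links C8 to C2, a methylene carbon. C2 is joined to C6, and C6 is triple-bonded to C4, the terminal alkyne carbon with its one hydrogen. The six reacting atoms therefore run as one open chain, C7, C8, O5, C2, C6, C4, with C7 and C4 as its two ends. The atoms of the pyridine ring stand in none of the bonds that change. At the saddle point the reacting atoms form a ring of six atoms: C7, C8, O5, C2, C6 and C4. Besides the two bonds named at the start, four bonds change order. C8-O5 rises to a double bond. C7-C8 drops to a single bond. C2-C6 rises to a double bond. C6-C4 drops from a triple to a double bond. Reactant and product are isomers. New in the product are an aldehyde at C8, with O5 as its carbonyl oxygen, and an allene running C4, C6, C2, with C2 as a methylene end. C7 now bears the pyridine ring, one hydrogen, C8 and C4, and it is a stereocentre, drawn with one configuration. Both barriers count from the reactant at its lowest located minimum, at B3LYP-D3(BJ)/def2-SVP, with geometries and harmonic frequencies of that level, as an ideal gas at 298.15 K and 1 atm; in this class one molecule passes through the saddle point. From electronic to Gibbs free energy a barrier adds three changes: zero-point energy, thermal enthalpy, and entropy times minus the temperature. 28.5 kcal/mol in electronic energy, 26.9 kcal/mol in free energy: a correction of -1.6 kcal/mol. Over 177 counted reactions of the class: a median of -0.6 kcal/mol, -1.4 kcal/mol to +0.5 kcal/mol for four in five; here it lies under that range. For a further reaction of the class: its electronic barrier less 0.6 kcal/mol, margin 1.1 kcal/mol: enough in at least four of five counted reactions. For this reaction the median correction gives 27.9 kcal/mol, the computed barrier 26.9 kcal/mol: a gap of 1.0 kcal/mol, inside the margin; the margin is the longer of that range's two sides from the median, so a reaction beyond the end nearer the median can still lie inside it.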